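`CC[C@@:4]1(c2ccccc2F)[CH2:8][C:1](=O)[O:6]1>>CC[C:4](c1ccccc1F)=[CH2:8].O=[C:1]=[O:6]`

`CC[C@@:4]1(C2CCCC2)[CH2:8][C:1](=O)[O:6]1>>CC[C:4](C1CCCC1)=[CH2:8].O=[C:1]=[O:6]`

The two reactions drawn here belong to one class: read from left to right, each is a loss of carbon dioxide from a beta-lactone ([2+2] cycloreversion to an alkene).

The single change between the two structures is the group on C4: the 2-fluorophenyl member carries a benzene ring there, with a fluorine atom on the ring position next to the point of attachment, and the cyclopentyl member carries a saturated five-membered carbon ring. Everything else in the two drawings is identical. Each reactant is built on a four-membered ring of three carbons and one oxygen, with a carbonyl oxygen outside the ring on one of those carbons. Within that ring, C4 is bonded to C8 and O6, and the carbonyl carbon C1 closes the ring between C8 and O6. In both members, C8-C1 breaks and C4-O6 breaks in the same step. C8-C4 rises to a double bond, and O6-C1 rises to a double bond. The varied group is bonded directly to C4, so it stands on an atom that loses its bond to O6; an ethyl group sits on the same atom in both members. The products are carbon dioxide, made up of C1, O6 and the carbonyl oxygen, and an alkene with C8 as its methylene end and C4 bearing the ethyl group and the varied group.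

Either member's barrier starts from the reactant at its lowest located minimum; all barriers here are electronic energies from one level, B3LYP-D3(BJ)/def2-SVP; both media are asked on one set of geometries, optimised in the gas phase; no lower barrier is named where the two lie within 1.0 kcal/mol. The barriers in the gas phase are 35.1 kcal/mol for the 2-fluorophenyl member and 31.9 kcal/mol for the cyclopentyl member: the cyclopentyl member has the lower one, by 3.2 kcal/mol. The 2-fluorophenyl member comes to a barrier of 32.2 kcal/mol in a conductor-like polarizable continuum model of toluene, the cyclopentyl member to one of 29.7 kcal/mol, a gap of 2.5 kcal/mol with the cyclopentyl member as the lower. The 2-fluorophenyl member's barrier moves by -2.9 kcal/mol from the gas phase to the conductor-like model of toluene, the cyclopentyl member's by -2.2 kcal/mol; the gap, the cyclopentyl member's barrier less the 2-fluorophenyl member's, goes from -3.2 kcal/mol to -2.5 kcal/mol: a move of 0.7 kcal/mol. Among 196 counted pairs that 106 reactions of the class form, the sizes of the moves have these medians: 2.2 kcal/mol for a barrier, 0.8 kcal/mol for a gap; for eight of ten gaps the move is 1.6 kcal/mol or less; among the 151 pairs with a called gap in the gas phase the order is the same in the conductor-like model of toluene for 145, the other way round for none and too close to call for 6; this pair is one of those counted. Where a further pair of the class comes in, carry the gap over from the gas phase to the conductor-like model of toluene unchanged and allow 1.6 kcal/mol, which covers eight cases of ten; against a gap's 0.8 kcal/mol, a barrier's own median move is 2.2 kcal/mol: twice as much or more; these numbers leave aside how near the continuum model comes to the truth. This pair's own move of the gap, 0.7 kcal/mol, lies within the 1.6 kcal/mol of eight in ten; the pair's order holds: the cyclopentyl member has the lower barrier in the gas phase and in the conductor-like model of toluene.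

How often such an estimate holds was counted on some computed cases of the class; for further cases it may hold less often.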